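Bonds to make, starting from `O=[C:4]=[C:1](Cl)Cl` and `CC(C)(Cl)[C:6]#[CH:9]`: C4 and C1 each need a new bond to one of the two alkyne carbons, C6 or C9. Reading the labels: C4 is the carbonyl carbon and holds the oxygen, and C1 holds the two chlorines. C9 holds the terminal hydrogen, and C6 holds the carbon with two methyl groups and a chlorine. Nothing leaves; every atom of both molecules ends up in the product.

Two pairings are possible, and they are the fork. On the unsubstituted carbon to carbonyl carbon path, drawn as `O=[C:4]=[C:1](Cl)Cl.CC(C)(Cl)[C:6]#[CH:9]>>CC(C)(Cl)[C:6]1=[CH:9][C:4](=O)[C:1]1(Cl)Cl`, C4-C9 forms and C1-C6 forms. On the substituted carbon to carbonyl carbon path, drawn as `O=[C:4]=[C:1](Cl)Cl.CC(C)(Cl)[C:6]#[CH:9]>>CC(C)(Cl)[C:6]1=[CH:9][C:1](Cl)(Cl)[C:4]1=O`, C4-C6 forms and C1-C9 forms. In both, C1-C4 drops to a single bond. C6 and C9 stay bonded, with a double bond between them in each product. The two products, `CC(C)(Cl)C1=CC(=O)C1(Cl)Cl` and `CC(C)(Cl)C1=CC(Cl)(Cl)C1=O`, are isomers, and each holds a four-membered ring. In the former, the carbonyl carbon is bonded to the ring carbon with the hydrogen, and the carbon with two chlorines is bonded to the ring carbon with the side group. In the latter, those two partners are swapped.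

For keeping track of the bonds, bond orders are Wiberg bond orders in the IAO basis, at B3LYP-D3(BJ)/def2-SVP. Open questions for each path: how far apart are the atoms of each new bond at the transition state? How far has each bond come in bond order? Do the two bonds of a path keep pace, or does one run ahead? Where does the transition state stand along the path? How high is each barrier, and how far apart are the two? And what about the energies of the products?

Take the unsubstituted carbon to carbonyl carbon path. The saddle point there shows lengths of 2.88 Å for C1-C6 and 1.84 Å for C4-C9 at the transition state of the unsubstituted carbon to carbonyl carbon path. How far have these two bonds come? C4-C9 has made 44% of its change in bond order, and C1-C6 has made 8% of its change in bond order.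

Now the substituted carbon to carbonyl carbon path, where C4 meets C6. Its saddle point shows lengths of 2.78 Å for C1-C9 and 1.76 Å for C4-C6 at the transition state of the substituted carbon to carbonyl carbon path. Same question for this pair: C4-C6 has made 51% of its change in bond order, and C1-C9 has made 13% of its change in bond order.

Heights next. Unless something else is named, barriers are counted from the separated molecules and given in electronic energy, in the gas phase, at ωB97M-V/def2-TZVP//B3LYP-D3(BJ)/def2-SVP. What do the two barriers come to in the calculation? From the unsubstituted carbon to carbonyl carbon path to the substituted carbon to carbonyl carbon path the barrier in electronic energy above the separated molecules at ωB97M-V/def2-TZVP//B3LYP-D3(BJ)/def2-SVP in the gas phase goes up by 2.8 kcal/mol, from 15.0 kcal/mol to 17.8 kcal/mol. The unsubstituted carbon to carbonyl carbon path is favoured over the substituted carbon to carbonyl carbon path, of the paths computed.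

Back to the two saddle points, one question at a time. Which bond has come further in each? At the transition state of the unsubstituted carbon to carbonyl carbon path, C4-C9 is further along than C1-C6. On the other path the pair to look at is C4-C6 and C1-C9: at the transition state of the substituted carbon to carbonyl carbon path, C1-C9 is less advanced than C4-C6. Where do the saddle points stand along their paths? The transition state is early in both paths.

Do the two products differ in energy, measured against the starting molecules? The reaction energy in electronic energy between the separate, relaxed molecules of the two sides at ωB97M-V/def2-TZVP//B3LYP-D3(BJ)/def2-SVP in the gas phase on the unsubstituted carbon to carbonyl carbon path, -57.8 kcal/mol, and that on the substituted carbon to carbonyl carbon path, -58.2 kcal/mol, are about the same.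

One final check on the two barriers: the barrier in electronic energy above the separated molecules at B3LYP-D3(BJ)/def2-SVP in the gas phase on the substituted carbon to carbonyl carbon path, 11.0 kcal/mol, is higher than that on the unsubstituted carbon to carbonyl carbon path, 8.7 kcal/mol.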